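Look with me at the reaction as drawn, `O=[C:7]=[CH:3]Cl.CC[C:4](C)=[C:2]=O>>CC[C@@:4]1(C)[C:7](=O)[C@H:3](Cl)[C:2]1=O`, and start with what sits on the reacting atoms. What does C3 carry? It carries one chlorine and one hydrogen, and it is double-bonded to C7, which holds the oxygen of this molecule, `O=[C:7]=[CH:3]Cl`. Now turn to the other molecule, `CC[C:4](C)=[C:2]=O`. What does C4 carry? A methyl group and an ethyl group, and no hydrogen at all. C4 is double-bonded to C2, which holds the oxygen of that molecule. You therefore have two carbons of one kind, C7 and C2, each drawn with one double bond to oxygen and one to carbon. You also have two substituted ends, C3 and C4, and the chlorine, the methyl group and the ethyl group all stand directly on those ends.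

The step drawn here, read from left to right, is a [2+2] cycloaddition of two ketenes to a cyclobutane-1,3-dione.

Which bonds have to change? Go through the product atom by atom, and you will find the answer in `CC[C@@:4]1(C)[C:7](=O)[C@H:3](Cl)[C:2]1=O`. There C3 is bonded to C2, so C3-C2 is a new bond. C4 is bonded to C7, so C7-C4 is a new bond. Two bonds form, then, and none breaks. What happens to the old carbon-carbon double bonds? C3-C7 drops to a single bond, and C4-C2 drops to a single bond. Notice how the pairing runs: each new bond joins the substituted end of one ketene to the carbonyl carbon of the other. Now walk around the product: C4, C7, C3, C2, and back to C4. That is a ring of four carbons. C7 and C2 are its two carbonyl carbons, each still holding its oxygen, and each is bonded to both C3 and C4. C3 still bears its chlorine and hydrogen, and C4 still bears its methyl and ethyl groups. The product as drawn has a defined stereocentre at C3 and another at C4.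

Energies are electronic, at B3LYP-D3(BJ)/def2-SVP in the gas phase, counted from the complex of the two partners; how far a bond has come means the share made of its change in Wiberg bond order between the path's two ends. 23.6 kcal/mol is the barrier, -28.5 kcal/mol the reaction energy. The saddle point in numbers: C3-C2 1.83 Å (bond order 0.54) and C7-C4 2.91 Å (bond order 0.08). The 68 steps of its class, computed alike, have a median of 39% for how far the two forming bonds have come at the saddle point, and eight of ten lie between 29% and 47%; here it is 34% on the mean: this step lies inside that span. Of these steps the half with a reaction energy of -27.8 kcal/mol or under has its saddle points at a median of 33%, the other half at 43%: in this class the bonds have come less far at the saddle points of the more downhill steps; this step is of the more downhill half. Three classes computed alike, in the order of their median reaction energies, each with that median and with the median of how far the bonds have come at its saddle points: a 1,3-dipolar cycloaddition of a nitrone to an alkyne, 223 steps: -43.3 kcal/mol, 31%; this step's class, 68 steps: -27.8 kcal/mol, 39%; a 1,3-shift of a silyl group from nitrogen to oxygen, 46 steps: +9.2 kcal/mol, 51%. Over the steps of this step's class the bond in C3-C2's place is the further along at the saddle point in 99 of every 100, the one in C7-C4's place in 1; in 0 the two are level or no call can be made; in this step C3-C2 is the further along. A next step of this step's class has 10 points to allow for around the class's median: eight of ten or more of its steps keep within that; less far the more downhill that next step is.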